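`C1C[C:3](=[O+:1][O-:5])C1.C[OH:8]>>C[O:8][C:3]1([O:1][OH:5])CCC1` is the methyl member, `C1C[C:3](=[O+:1][O-:5])C1.[OH2:8]>>C1C[C:3]([O:1][OH:5])([OH:8])C1` the hydrogen member.

Taken from left to right as drawn, each of the two reactions is an addition of the O-H bond of a single water or alcohol molecule across a carbonyl oxide, computed in the gas phase.

Both left-hand sides hold the same carbonyl oxide, built on a four-membered carbon ring. In it the ring atom C3 is doubly bonded to O1, which carries a formal plus charge and is bonded to O5, which carries a formal minus charge. The partner is an alcohol in the methyl member and water in the hydrogen member, each with O8 bonded to H8. Each right-hand side is a single neutral molecule in which C3 bears both O8 and O1, with O5 on O1 and the former H8 on O5. Bonds C3-O8 and O5-H8 are new, O8-H8 is gone, and C3-O1 drops to a single bond. The one changed group stands on O8: a methyl group in the methyl member, a hydrogen atom in the hydrogen member. On the left-hand side it sits on O8, the atom that holds H8; on the right-hand side it still sits on O8, now next to C3.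

The four reaction energies are electronic energies, computed at B3LYP-D3(BJ)/def2-SVP; lower means further towards the negative; at 1.0 kcal/mol or less apart, two reaction energies are too close to call; the structures of reactants and products were optimised once, in the gas phase, and both media use them; one definition serves both members: right-hand side less left-hand side, taken between the separate, relaxed molecules of the two sides.

In the gas phase, -51.7 kcal/mol is computed as the reaction energy of the methyl member, -50.8 kcal/mol as that of the hydrogen member, 0.9 kcal/mol from each other: no lower member is named.

The methyl member has a reaction energy of -43.5 kcal/mol in a conductor-like polarizable continuum model of acetonitrile, the hydrogen member one of -42.3 kcal/mol; the methyl member's reaction energy is the lower of the two, by 1.2 kcal/mol.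

The hydrogen member's reaction energy less the methyl member's equals the energy of an exchange on paper, in which the hydrogen member's reaction runs forwards and the methyl member's backwards.

Between the gas phase and the conductor-like model of acetonitrile the shifts in reaction energy are +8.2 kcal/mol for the methyl member, +8.5 kcal/mol for the hydrogen member; the difference between the two changes by 0.3 kcal/mol, from +0.9 kcal/mol to +1.2 kcal/mol.

Within the class (132 counted pairs from 95 reactions), the median shift of a reaction energy is 6.8 kcal/mol in size, the median change of a difference 0.6 kcal/mol; eight in ten differences change by 1.6 kcal/mol or less; a lower member is named in the gas phase in 87 pairs; in the conductor-like model of acetonitrile that member stays lower in 79, gives way in none, and the call is too close in 8; the pairs counted for the class include this pair.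

Given a further pair from this class, the difference in the conductor-like model of acetonitrile can be put equal to the one in the gas phase, a rule that is off by 1.6 kcal/mol or less eight times out of ten; the lower member stays the lower in 79 of 87 pairs that can be ranked; a difference changes by 0.6 kcal/mol in the median, a reaction energy on its own shifts by 6.8 kcal/mol: at least twice as much; the 1.6 kcal/mol reflects how the differences scatter, not how accurate the continuum model is.

Held against that rule, this pair's difference changes by 0.3 kcal/mol, within the rule's 1.6 kcal/mol; the call is too close in the gas phase; in the conductor-like model of acetonitrile the lower reaction energy belongs to the methyl member.

How often such an estimate holds was counted on some computed cases of the class; for further cases it may hold less often.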